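The forecaster's first thought on seeing `C1C(N(Cc2cc[cH:7][cH:4][c:9]2[N+](=O)[O-])C)CCN(C)C1.[C:5](F)(F)F>>C1(CCN(CC1)C)N(C)CC1=CC=[CH:7][C@H:4]([C:9]1[N+]([O-])=O)[C:5](F)(F)F` was that so reactive a radical should need little reorganisation. The step is an addition of a small carbon radical to a carbon of a six-membered aromatic ring.

Let us read the drawing together before we go on. C5 is the carbon of the trifluoromethyl radical. C4 is a ring carbon with one hydrogen, and its two ring neighbours are C7 and C9. C9 carries the nitro group. Between the two sides C4-C5 forms, and C4-C9 and C7-C4 each drop to a single bond. In the product C4 bears its hydrogen and the trifluoromethyl group.

Now we retrace the argument at the board. The forecaster argued that the nitro group would weaken the polar stabilisation open to an electrophilic radical. It reasoned that this should raise the barrier slightly. The forecaster thought that fluorine meeting the nitro oxygens should add a little repulsion. Against those effects, the adduct radical was expected to be well stabilised, with spin on C9 shared into the nitro group. The forecaster reasoned that the alkyl-type substituent should make the ring slightly richer. It expected weak attraction between the partners to offset part of the intrinsic barrier. The forecaster judged that the step should be clearly exothermic and that its transition state should be early. The forecaster concluded that the forming C4-C5 bond should stand well beyond a normal single bond at the saddle point.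

So we turn to the calculation, and we fix our terms on the board. The scale is gas-phase electronic energy, from the isolated molecules. The origin of both energies and geometries is OrbMol v2, a neural network potential.

How high is this step? The computation yields a 3.5 kcal/mol barrier. The blind forecast of 4.0 kcal/mol for the barrier ended up 0.5 kcal/mol too high. The barrier rests on a single starting conformer.

For the step as a whole we write down a reaction energy of -21.1 kcal/mol between the separated, relaxed molecules of the two sides.

Next come the two ring bonds at C4, and we give each picture its own line. The first line has C4-C9 measuring 1.38 Å at the path's reactant end and C7-C4 at 1.39 Å at the path's reactant end. The second line has C4-C9 of length 1.41 Å at the transition state and C7-C4 at 1.42 Å at the saddle point. The third line has C4-C9 measuring 1.50 Å at the product end and C7-C4 at 1.50 Å at the product end of the path.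

That leaves the new bond itself. As our reference we note C4-C5 at 1.55 Å at the path's end. Beside it we write C4-C5 at 2.19 Å at the transition state. The forecast of 2.30 Å for C4-C5 proved 0.11 Å too long. The potential imitates ωB97M-V in def2-TZVPD. The energy of the separated reactants was raised by four tenths of a kcal/mol, to agree with DFT on like steps.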